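As drawn in `C[C@@H]1[N:5](C)[CH2:3]1>>C[C@@H]1[NH+:5](C)[CH-:3]1`, a methyl group sits on N5, and the ring carbon bonded to both N5 and C3 carries a second methyl group, while C3 has no carbon substituent beyond that ring neighbour.

The bonds that change in this step: a hydrogen-nitrogen bond forms and a carbon-hydrogen bond breaks; the members of its class, steps that start from one molecule, drawn from two public data sets and recomputed here, share this pattern. In the steps of one class the same bonds change and the same ones share an atom; the members have at most 9 non-hydrogen atoms.

The reactant is an aziridine, a three-membered ring of one nitrogen and two carbons. In it, N5 is a neutral tertiary amine nitrogen with three bonds to carbon, two within the ring and one to its methyl group, and it carries a lone pair. C3 is the ring methylene: it bears two hydrogens, of which H3 is the one that moves, and its other two bonds go to N5 and to the methyl-bearing ring carbon. N5 and C3 are directly bonded to each other, so H3 passes between two neighbouring atoms: C3-H3 breaks, and N5-H3 forms in the same step. New in the product is the N5-H3 bond: N5 now bears the former H3 and a positive formal charge, with its lone pair gone, and C3 bears one hydrogen, a lone pair and a negative formal charge. The opposite formal charges stand on adjacent atoms, and the molecule is neutral overall.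

Gas phase, electronic energies, barriers from the minimum at the reactant end of the path; the geometries come from B3LYP-D3(BJ)/def2-SVP. 67.9 kcal/mol at B3LYP/def2-SVP, 67.5 kcal/mol at B3LYP-D3(BJ)/def2-SVP: this step's barrier moves by -0.4 kcal/mol between the two. For that change the class's median is -0.2 kcal/mol over 223 steps computed alike; eight of ten lie between -0.6 kcal/mol and +0.2 kcal/mol; this step lies inside that span. A small median move, -0.2 kcal/mol: the allowance is what to mind; the barrier at B3LYP-D3(BJ)/def2-SVP of a next step computed alike is estimated by its barrier at B3LYP/def2-SVP with the class's median added, give or take 0.4 kcal/mol: the sum lay that near in eight of ten or more of the steps counted. For this step the sum of 67.9 kcal/mol and the median is 67.7 kcal/mol; the barrier at B3LYP-D3(BJ)/def2-SVP is 67.5 kcal/mol, 0.2 kcal/mol away, within the allowance; without the median the distance is 0.4 kcal/mol. The 223 steps counted include this step.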